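As drawn, `CO[c:4]1o[cH:5][cH:8][cH:9]1` is a five-membered ring in which C4 and C5 flank the ring oxygen; C4 carries a methoxy group and C5 a hydrogen. In `O=C[CH:1]=[CH2:6]` the aldehyde group sits on C1, and C6 is the methylene end. Two bonds form, C4-C6 and C5-C1, and the product `CO[C@:4]12O[C@H:5]([CH:8]=[CH:9]1)[C@@H:1](C=O)[CH2:6]2` has C4 as a bridgehead bound to two oxygen atoms. The reacting atoms make a ring of six atoms at the transition state, in the exo shape with the enal s-cis.

The forecaster reasoned that the two oxygen substituents enrich the ring while the aldehyde group depletes the alkene, so that the pair should be electronically suited. It thought that the best polar pairing would join C5 to C6, so that the pairing at hand should cost something extra. The s-cis form of the enal was expected to add a further increment. For the reaction energy, the forecaster argued that the loss of the ring's cyclic stabilisation and the tension of the oxygen-bridged bicycle should consume part of the gain from trading pi bonds for sigma bonds. The two oxygens on C4 were expected to give some of it back.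

On conventions, energies are given in electronic energy at ωB97M-V/def2-TZVP//B3LYP-D3(BJ)/def2-SVP in the gas phase, unless something else is named, and a barrier is counted from the separated molecules. For the saddle point the calculation finds a barrier of 17.6 kcal/mol in electronic energy above the separated molecules at ωB97M-V/def2-TZVP//B3LYP-D3(BJ)/def2-SVP in the gas phase. The blind forecast of 17.0 kcal/mol for the barrier in electronic energy above the separated molecules at ωB97M-V/def2-TZVP//B3LYP-D3(BJ)/def2-SVP in the gas phase came out 0.6 kcal/mol too low, which counts as a hit. Across the whole step the result is a reaction energy of -16.4 kcal/mol in electronic energy between the separate, relaxed molecules of the two sides at ωB97M-V/def2-TZVP//B3LYP-D3(BJ)/def2-SVP in the gas phase. On that quantity, the blind forecast of -13.0 kcal/mol for the reaction energy in electronic energy between the separate, relaxed molecules of the two sides at ωB97M-V/def2-TZVP//B3LYP-D3(BJ)/def2-SVP in the gas phase came out 3.4 kcal/mol too high.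

The same saddle point can be quoted in other kinds of energy. With vibrations included, going from electronic energy to electronic energy with zero-point energy at B3LYP-D3(BJ)/def2-SVP in the gas phase raises the barrier, counted from the separated molecules, by 1.5 kcal/mol. As for the thermal terms, going from electronic energy to enthalpy at B3LYP-D3(BJ)/def2-SVP in the gas phase moves the barrier, counted from the separated molecules, by 0.6 kcal/mol, which counts as about the same. The harmonic free energy comes out as a barrier of 32.2 kcal/mol in free energy (harmonic, 1 atm) above the separated molecules at ωB97M-V/def2-TZVP//B3LYP-D3(BJ)/def2-SVP in the gas phase. Treating the low modes differently yields a barrier of 32.4 kcal/mol in free energy (low modes after Grimme, 1 atm) above the separated molecules at ωB97M-V/def2-TZVP//B3LYP-D3(BJ)/def2-SVP in the gas phase. The standard state of a free energy fixes the reference concentration of every species, and for a dissolved species the convention is one mole per litre in place of one atmosphere of ideal gas. With that reference the value is a barrier of 30.5 kcal/mol in free energy (low modes after Grimme, 1 M) above the separated molecules at ωB97M-V/def2-TZVP//B3LYP-D3(BJ)/def2-SVP in the gas phase.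

There remains the starting point of the count. Taking the complex as zero, the optimised structures give a barrier of 20.2 kcal/mol in electronic energy above the complex of the two partners at ωB97M-V/def2-TZVP//B3LYP-D3(BJ)/def2-SVP in the gas phase.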